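`CNC(=O)[CH2:5][CH2:3][S@@:8](C)=[O:7]`

Which of the bonds H5-O7, H5-C5 and C3-S8 have to be made and which broken in `CNC(=O)[CH2:5][CH2:3][S@@:8](C)=[O:7]>>CNC(=O)[CH:5]=[CH2:3].C[S:8][OH:7]`, and what becomes of C5-C3?

The step drawn here, read from left to right, is a sulfoxide syn elimination.

The reactant `CNC(=O)[CH2:5][CH2:3][S@@:8](C)=[O:7]` holds an amide and a sulfoxide joined by a chain of two methylene carbons. The amide nitrogen bears one methyl group and one hydrogen, and the carbonyl carbon is bonded to C5. C5 bears the carbonyl carbon, C3, H5 and a second hydrogen. C3 bears C5, S8 and two hydrogens. S8 is the sulfoxide sulfur, drawn as a stereocentre, with C3, a methyl group and O7 around it. O7 is bonded to S8 alone and carries no hydrogen in the reactant.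

Two bonds break: H5-C5 and C3-S8. One bond forms: H5-O7. C5-C3, a single bond on the left of the arrow, rises to a double bond on the right, and S8-O7 drops from a double bond to a single bond. The amide group, the methyl group on S8, the second hydrogen on C5 and the two hydrogens on C3 each stay on their atoms.

One molecule gives two. The alkene `[CH2:3]=[CH:5]C(=O)NC` has the new double bond between C5 and C3: C5 now bears the carbonyl carbon and one hydrogen, and C3 is a terminal methylene carbon with two hydrogens. The other product, `C[S:8][OH:7]`, is methanesulfenic acid, and what is new in it is the bond from O7 to H5: O7 bears S8 and the former H5, and S8 bears O7 and its methyl group, with no stereocentre drawn.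

B3LYP-D3(BJ)/def2-SVP, gas phase, for energies, geometries and harmonic frequencies alike; in this class one molecule passes through the saddle point, and both barriers count from the reactant at its lowest located minimum.

Zero-point energy is what a molecule's vibrations keep at absolute zero; a barrier takes in its change from starting point to saddle point.

26.7 kcal/mol in electronic energy, 22.3 kcal/mol with zero-point energy: a correction of -4.4 kcal/mol.

66 reactions counted for the class: a median correction of -4.0 kcal/mol, four in five between -4.3 kcal/mol and -3.6 kcal/mol.

Among these reactions a correction of -4.0 kcal/mol brought the electronic barrier to the one with zero-point energy, within a margin of 0.4 kcal/mol, in at least four cases in five.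

Here: 22.7 kcal/mol with the median correction, 22.3 kcal/mol by the calculation: 0.4 kcal/mol apart, inside the margin. With the geometries unchanged, a better level, ωB97M-V/def2-TZVP, gives this step an electronic barrier of 36.9 kcal/mol.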